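Let us begin with the ring of six reacting atoms at the saddle point, and to see it we write the whole step on the board: `C/[CH:1]=[CH:8]/[CH:5]=[CH2:9].COC[CH:3]=[S:7]>>COC[C@@H:3]1[CH2:9][CH:5]=[CH:8][C@@H:1](C)[S:7]1`. As drawn, from left to right, this step is a hetero-Diels-Alder reaction of a diene with a thiocarbonyl compound.

Now we walk round that ring: C1, C8, C5, C9, C3, S7. C1 carries the methyl group, C9 is a methylene end, and C3 carries the methoxymethyl group. Two bonds form: C9-C3 and C1-S7. C3-S7 drops to a single bond. C9-C5 and C8-C1 drop to single bonds as well, and C5-C8 rises to a double bond. The transition state we have in front of us is the exo one.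

The saddle point and the minima on both sides stand as optimised at B3LYP-D3(BJ)/def2-SVP in the gas phase, and every other level is a single point on those structures. So we have some open questions. How high does this saddle point stand? What number does each level put on it? And what does each level say of the product?

For the energies, what follows is electronic energy at B3LYP-D3(BJ)/def2-SVP in the gas phase, with each barrier counted from the separated molecules, wherever nothing else is named. We start from a 2.1 kcal/mol barrier at B3LYP-D3(BJ)/def2-SVP in the gas phase, in electronic energy, above the separated molecules. The first single point brings an 11.7 kcal/mol barrier at B3LYP/6-31G(d)//B3LYP-D3(BJ)/def2-SVP in the gas phase, in electronic energy, above the separated molecules. The second one yields a 7.5 kcal/mol barrier at M06-2X/def2-TZVP//B3LYP-D3(BJ)/def2-SVP in the gas phase, in electronic energy, above the separated molecules. The third one comes out with a 7.2 kcal/mol barrier at ωB97X-D/def2-SVP//B3LYP-D3(BJ)/def2-SVP in the gas phase, in electronic energy, above the separated molecules.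

Now we go to the other end of the path, the product `COC[C@@H]1CC=C[C@@H](C)S1`. The geometry's own level gives a reaction energy of -42.1 kcal/mol at B3LYP-D3(BJ)/def2-SVP in the gas phase, in electronic energy, between the separate, relaxed molecules of the two sides. Our first single point brings a reaction energy of -32.5 kcal/mol at B3LYP/6-31G(d)//B3LYP-D3(BJ)/def2-SVP in the gas phase, in electronic energy, between the separate, relaxed molecules of the two sides. The second one yields a reaction energy of -42.6 kcal/mol at M06-2X/def2-TZVP//B3LYP-D3(BJ)/def2-SVP in the gas phase, in electronic energy, between the separate, relaxed molecules of the two sides. The third one comes out with a reaction energy of -47.3 kcal/mol at ωB97X-D/def2-SVP//B3LYP-D3(BJ)/def2-SVP in the gas phase, in electronic energy, between the separate, relaxed molecules of the two sides.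

Back on the barrier, we set each single point against the geometry's own level, taking them in the same order as before. Going from B3LYP-D3(BJ)/def2-SVP to B3LYP/6-31G(d)//B3LYP-D3(BJ)/def2-SVP, in electronic energy in the gas phase, raises the barrier, counted from the separated molecules, by 9.6 kcal/mol. Next, going from B3LYP-D3(BJ)/def2-SVP to M06-2X/def2-TZVP//B3LYP-D3(BJ)/def2-SVP, in electronic energy in the gas phase, raises the barrier, counted from the separated molecules, by 5.4 kcal/mol. And finally, going from B3LYP-D3(BJ)/def2-SVP to ωB97X-D/def2-SVP//B3LYP-D3(BJ)/def2-SVP, in electronic energy in the gas phase, raises the barrier, counted from the separated molecules, by 5.1 kcal/mol.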